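The ethyl member is `CCC/[C:5]([CH2:4]CC)=[O+:3]/[O-:1]>>CCC/[C:5](=[CH:4]/CC)[O:3][OH:1]`, and the 3-pyridyl member is `c1cncc(C/[C:5](=[O+:3]/[O-:1])[CH2:4]c2cccnc2)c1>>c1cncc(C/[C:5]([O:3][OH:1])=[CH:4]/c2cccnc2)c1`. Each of the two reactions drawn here, read from left to right, is a 1,4-shift of a hydrogen from the syn alkyl group of a carbonyl oxide to its end oxygen.

In both reactions the reacting unit is the same: a carbonyl oxide in which C5 is double-bonded to O3, and O3, with a positive formal charge, is singly bonded to O1, with a negative formal charge. C5 also carries two methylene carbons. One of these is C4, and H4 is the hydrogen on C4 that is transferred. The H4-O1 bond forms and the H4-C4 bond breaks. In the same step, C4-C5 rises to a double bond and C5-O3 drops to a single bond, and the two formal charges are gone from the drawing. The changed group is the substituent on C4: an ethyl group in the ethyl member and a 3-pyridyl group in the 3-pyridyl member. It stands directly on C4, an atom that loses its bond to H4, and next to C5. The 3-pyridyl group is a six-membered ring with one nitrogen atom, joined through the ring carbon at its third position. The same group stands a second time on the other methylene carbon attached to C5, an arm that takes no part in the bond changes as drawn. Each product is a vinyl hydroperoxide: C5 carries O3, O3 is bonded to O1, O1 is bonded to the former H4, and C4 keeps one hydrogen and its ethyl or 3-pyridyl group.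

Both levels use one set of geometries, optimised at B3LYP-D3(BJ)/def2-SVP; both members' barriers are counted from the reactant at its lowest located minimum; no lower barrier is named where the two lie within 1.0 kcal/mol; the barriers are given in electronic energy, in the gas phase. The barriers at B3LYP-D3(BJ)/def2-SVP are 18.4 kcal/mol for the ethyl member and 19.7 kcal/mol for the 3-pyridyl member; the gap is 1.3 kcal/mol, and the lower barrier is the ethyl member's. At B3LYP-D3(BJ)/def2-TZVP the calculation gives 20.2 kcal/mol for the ethyl member and 20.2 kcal/mol for the 3-pyridyl member, alike to the tenth and so too close to call. The barriers move by +1.8 kcal/mol for the ethyl member and by +0.5 kcal/mol for the 3-pyridyl member between B3LYP-D3(BJ)/def2-SVP and B3LYP-D3(BJ)/def2-TZVP; the gap between the two, counted as the 3-pyridyl member's barrier less the ethyl member's, changes from +1.3 kcal/mol to 0.0 kcal/mol, by 1.3 kcal/mol. Over 82 counted pairs, made of 38 reactions of this class, 1.4 kcal/mol is the median size of a barrier's move and 0.4 kcal/mol that of a gap's; eight of ten gaps move by 0.9 kcal/mol or less; 54 of the pairs have a gap that is called at B3LYP-D3(BJ)/def2-SVP: at B3LYP-D3(BJ)/def2-TZVP the order is kept in 51 of these, turned round in none and too close to call in 3; this pair is among those counted. Turning to a further pair of the class, take the gap at B3LYP-D3(BJ)/def2-SVP as the estimate of the gap at B3LYP-D3(BJ)/def2-TZVP, usually to within 0.9 kcal/mol; the barriers themselves move at least twice as far: 1.4 kcal/mol in the median against 0.4 kcal/mol; these numbers leave aside how near either level comes to the truth. For this pair the gap's move is 1.3 kcal/mol: beyond the 0.9 kcal/mol that covers eight cases of ten; and the order that is called at B3LYP-D3(BJ)/def2-SVP cannot be called at B3LYP-D3(BJ)/def2-TZVP.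

How often such an estimate holds was counted on some computed cases of the class; for further cases it may hold less often.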